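`CC(C)[S@@:7]([CH2:2][CH:8]=[CH2:3])=[N:1]C(=O)c1ccoc1`

The question is how high the barrier of the step below stands, and how that figure depends on the kind of energy and on the level of theory. Sulfur S7 carries an isopropyl group and an allyl chain, and a double bond joins it to N1. The allyl chain runs from C2, the methylene on S7, through the methine C8 to the terminal methylene C3, with a double bond between C8 and C3. N1 bears a carbonyl group, which links it to a furan ring.

As drawn, the step is `CC(C)[S@@:7]([CH2:2][CH:8]=[CH2:3])=[N:1]C(=O)c1ccoc1>>CC(C)[S:7][N:1](C(=O)c1ccoc1)[CH2:3][CH:8]=[CH2:2]`. Comparing the two sides, C3-N1 forms and C2-S7 breaks. C3-C8 and S7-N1 drop to single bonds and C8-C2 rises to a double bond. The isopropyl group stays on S7, and the carbonyl group stays on N1.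

The step drawn here, read from left to right, is a [2,3] rearrangement of an allyl sulfilimine to an N-allyl sulfenamide.

How high does the saddle point stand above the reactant? How far does that figure move when thermal terms enter, and how far when other functionals are applied to the same geometries? Where does the step end?

For what follows, the level is ωB97M-V/def2-TZVP//B3LYP-D3(BJ)/def2-SVP in the gas phase, the energies are given in electronic energy and a barrier is counted from the reactant at its lowest located minimum, unless something else is named. The calculation finds a 23.2 kcal/mol barrier at ωB97M-V/def2-TZVP//B3LYP-D3(BJ)/def2-SVP in the gas phase, in electronic energy, above the reactant at its lowest located minimum.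

Zero-point energy enters next, and the step then shows a 22.4 kcal/mol barrier at ωB97M-V/def2-TZVP//B3LYP-D3(BJ)/def2-SVP in the gas phase, in electronic energy with zero-point energy, above the reactant at its lowest located minimum. Enthalpy comes after that, with a 22.1 kcal/mol barrier at ωB97M-V/def2-TZVP//B3LYP-D3(BJ)/def2-SVP in the gas phase, in enthalpy, above the reactant at its lowest located minimum.

The harmonic treatment yields a 23.2 kcal/mol barrier at ωB97M-V/def2-TZVP//B3LYP-D3(BJ)/def2-SVP in the gas phase, in free energy (harmonic, 1 atm), above the reactant at its lowest located minimum. With the low modes treated after Grimme, the step has a 22.9 kcal/mol barrier at ωB97M-V/def2-TZVP//B3LYP-D3(BJ)/def2-SVP in the gas phase, in free energy (low modes after Grimme, 1 atm), above the reactant at its lowest located minimum. Changing the standard state leads to a 23.2 kcal/mol barrier at ωB97M-V/def2-TZVP//B3LYP-D3(BJ)/def2-SVP in the gas phase, in free energy (harmonic, 1 M), above the reactant at its lowest located minimum and a 22.9 kcal/mol barrier at ωB97M-V/def2-TZVP//B3LYP-D3(BJ)/def2-SVP in the gas phase, in free energy (low modes after Grimme, 1 M), above the reactant at its lowest located minimum.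

Now the geometries stay as they are and only the functional and basis set change. One set of structures, the saddle point and the minima on both sides as optimised at B3LYP-D3(BJ)/def2-SVP, gives a barrier in electronic energy above the reactant at its lowest located minimum in the gas phase of 13.6 kcal/mol at B3LYP-D3(BJ)/def2-SVP, 13.7 kcal/mol at B3LYP-D3(BJ)/6-31G(d), 19.1 kcal/mol at M06-2X/6-31G(d), 19.9 kcal/mol at ωB97X-D/def2-SVP and 23.2 kcal/mol at ωB97M-V/def2-TZVP. Taken singly, in electronic energy in the gas phase, the change from B3LYP-D3(BJ)/def2-SVP to B3LYP-D3(BJ)/6-31G(d)//B3LYP-D3(BJ)/def2-SVP moves the barrier, counted from the reactant at its lowest located minimum, by 0.1 kcal/mol: the two values count as about the same. Next, in electronic energy in the gas phase, the change from B3LYP-D3(BJ)/def2-SVP to M06-2X/6-31G(d)//B3LYP-D3(BJ)/def2-SVP raises the barrier, counted from the reactant at its lowest located minimum, by 5.5 kcal/mol. Then, in electronic energy in the gas phase, the change from B3LYP-D3(BJ)/def2-SVP to ωB97X-D/def2-SVP//B3LYP-D3(BJ)/def2-SVP raises the barrier, counted from the reactant at its lowest located minimum, by 6.3 kcal/mol.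

Where the step leads remains. The step has a reaction energy of -20.9 kcal/mol at B3LYP-D3(BJ)/def2-SVP in the gas phase, in electronic energy, between the minima at the two ends of the path. The same step shows a reaction energy of -13.9 kcal/mol at ωB97M-V/def2-TZVP//B3LYP-D3(BJ)/def2-SVP in the gas phase, in electronic energy, between the minima at the two ends of the path.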